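`COC(=O)[c:6]1c(=O)o[cH:9][cH:7][cH:2]1.C[C:3](Cl)=[CH2:5]`

Here are the bonds to make, C6-C3 and C9-C5, in the step as drawn: `COC(=O)[c:6]1c(=O)o[cH:9][cH:7][cH:2]1.C[C:3](Cl)=[CH2:5]>>COC(=O)[C@:6]12C(=O)O[C@H:9]([CH:7]=[CH:2]1)[CH2:5][C@:3]2(C)Cl`. Look at what happens around them. C6 carries the ester group, C3 carries the chlorine and a methyl group, and C5 is a methylene end. In the drawing, C3-C5 drops to a single bond, C6-C2 and C7-C9 each drop to a single bond, and C2-C7 rises to a double bond. The step drawn here, read from left to right, is a Diels-Alder reaction of a 2-pyrone with an alkene.

You have one step here, so how many numbers can its barrier be? Which kind of energy do you quote, and from which zero do you count? Keep both questions open while we walk through the case.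

Let us fix the ground first: what follows is electronic energy at ωB97M-V/def2-TZVP on geometries from B3LYP-D3(BJ)/def2-SVP in the gas phase wherever nothing else is named, with each barrier counted from the separated molecules. The calculation gives a barrier in electronic energy above the separated molecules at ωB97M-V/def2-TZVP//B3LYP-D3(BJ)/def2-SVP in the gas phase that comes to 20.6 kcal/mol. What about the vibrations that remain at the bottom of each well? Next comes a barrier in electronic energy with zero-point energy above the separated molecules at ωB97M-V/def2-TZVP//B3LYP-D3(BJ)/def2-SVP in the gas phase that comes to 22.0 kcal/mol.

The enthalpy of activation is the enthalpy of the saddle point minus that of the starting point, with the vibrational and thermal terms included. Here you meet a barrier in enthalpy above the separated molecules at ωB97M-V/def2-TZVP//B3LYP-D3(BJ)/def2-SVP in the gas phase that comes to 21.3 kcal/mol.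

On to free energy, where you find a barrier in free energy (harmonic, 1 atm) above the separated molecules at ωB97M-V/def2-TZVP//B3LYP-D3(BJ)/def2-SVP in the gas phase that comes to 36.0 kcal/mol. What do the low modes do? Treat them after Grimme and you have a barrier in free energy (low modes after Grimme, 1 atm) above the separated molecules at ωB97M-V/def2-TZVP//B3LYP-D3(BJ)/def2-SVP in the gas phase that comes to 36.2 kcal/mol. And the standard state? The harmonic treatment now shows a barrier in free energy (harmonic, 1 M) above the separated molecules at ωB97M-V/def2-TZVP//B3LYP-D3(BJ)/def2-SVP in the gas phase that comes to 34.1 kcal/mol. The Grimme treatment shows a barrier in free energy (low modes after Grimme, 1 M) above the separated molecules at ωB97M-V/def2-TZVP//B3LYP-D3(BJ)/def2-SVP in the gas phase that comes to 34.3 kcal/mol.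

So far, every count has started from the separated molecules. What if you start from the complex that the two partners form? You then read a barrier in electronic energy above the complex of the two partners at ωB97M-V/def2-TZVP//B3LYP-D3(BJ)/def2-SVP in the gas phase that comes to 28.0 kcal/mol. Beside it stands a barrier in free energy (low modes after Grimme, 1 atm) above the complex of the two partners at ωB97M-V/def2-TZVP//B3LYP-D3(BJ)/def2-SVP in the gas phase that comes to 30.0 kcal/mol.

How far apart do the two zeros lie? Counted from the complex of the two partners the barrier in electronic energy at B3LYP-D3(BJ)/def2-SVP in the gas phase is 10.3 kcal/mol higher than counted from the separated molecules. Keep basis-set superposition in mind: with a double-zeta basis, partners that sit close use each other's basis functions, so the complex and the saddle point both come out a few kcal/mol too low relative to the separated molecules.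

Where does the step lead? The path has a reaction energy of -12.9 kcal/mol in electronic energy between the minima at the two ends of the path at B3LYP-D3(BJ)/def2-SVP in the gas phase. It also has a reaction energy of -20.4 kcal/mol in electronic energy between the minima at the two ends of the path at ωB97M-V/def2-TZVP//B3LYP-D3(BJ)/def2-SVP in the gas phase.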